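The drawn structures are these: `C1[CH2:2]C(C(=C(C1)C)/C=C/[C@@](O)(c1ccc(OC)cc1)C)(C)C.C1(=O)[N:9](C(=O)c2c1cccc2)[O:3]>>C1(C)(C(=C(CC[CH:2]1)C)/C=C/[C@@](c1ccc(OC)cc1)(C)O)C.c1cc2C([N:9]([OH:3])C(c2cc1)=O)=O`. In the substrate a methoxy-bearing benzene ring is joined to a carbon that carries a methyl group and a hydroxyl group, and an alkene links that carbon to a six-membered ring. The ring holds a second alkene, which bears a methyl group, and a quaternary carbon with two methyl groups. C2 is a ring methylene carbon bonded to that quaternary carbon. The phthalimide oxyl has its radical oxygen O3 on N9, and N9 stands between two carbonyl groups. C2-H2 breaks and H2-O3 forms. The drawing shows a hydrogen atom transfer to the phthalimide N-oxyl radical.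

The forecaster saw the drawings, the bonds that change, the method and the questions, but no number. The forecaster reasoned that C2 was not the allylic ring position. It reasoned that the new radical would gain no delocalisation from the alkenes. The forecaster pictured an ordinary secondary alkyl radical. It judged the breaking carbon-hydrogen bond to be stronger than the forming oxygen-hydrogen bond. A late transition state should result, with C2-H2 stretched and H2 closer to O3 than to C2. The forecaster expected the oxyl to gain some polar stabilisation as partial positive charge developed at C2. Against this it expected a cost from the approach of the imide to the carbon with the two methyl groups. The forecaster concluded with one figure for the barrier and a length each for C2-H2 and H2-O3.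

For the energies that come next, the scale is gas-phase electronic energy, from the partners' complex. The origin of geometries and energies is a neural network potential named OrbMol v2. The potential was built to copy ωB97M-V/def2-TZVPD. The electronic energies were corrected by a small network trained on like steps at the potential's target DFT level. This step has a 25.6 kcal/mol barrier, and the blind guess of 18.0 kcal/mol for the barrier came out 7.6 kcal/mol too low. For the step as drawn, the balance is a reaction energy that comes to 16.5 kcal/mol between the path's two minima, where the products lie together as one complex. One conformer and arrangement of the partners was followed, and a lower one may exist.

Now the bonds, picture by picture. The reactant shows a C2-H2 distance of 1.10 Å at the reactant end of the path, and the product shows H2-O3 at 0.98 Å at the path's end. The imide's own bond appears in all three pictures, with N9-O3 at 1.25 Å at the reactant end of the path, N9-O3 measuring 1.33 Å at the transition state and N9-O3 measuring 1.36 Å at the path's end.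

The transition state remains. On the oxygen side the optimised structure shows H2-O3 measuring 1.21 Å in the transition state, and the guess of 1.18 Å for H2-O3 came out 0.03 Å too short. The carbon side completes the picture with C2-H2 at 1.34 Å at the saddle point; the guess of 1.35 Å for C2-H2 came out 0.01 Å too long. Electronic energies include no zero-point energy, and a hydrogen moves in this step.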